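`O[C@@H]1C[C@@](CC([CH2:2]1)(C)C)(CNC(Nc1ccccc1Cl)=O)C.C1(c2ccccc2C([N:4]1[O:1])=O)=O`

Two bonds concern you in this step, C2-H2 and H2-O1: `O[C@@H]1C[C@@](CC([CH2:2]1)(C)C)(CNC(Nc1ccccc1Cl)=O)C.C1(c2ccccc2C([N:4]1[O:1])=O)=O>>C1[C@@](CC([CH:2][C@@H]1O)(C)C)(CNC(=O)Nc1c(cccc1)Cl)C.c12C(=O)[N:4]([OH:1])C(c2cccc1)=O`. C2-H2 breaks and H2-O1 forms, and nothing else is redrawn around H2. The drawing shows a hydrogen atom transfer to the phthalimide N-oxyl radical.

What stands around the reacting atoms? The substrate carries a six-membered carbon ring. C2 is a methylene of that ring, bonded on one side to the ring carbon with two methyl groups and on the other to the ring carbon with the hydroxyl group. The urea arm with its chlorophenyl group hangs from another ring carbon, which also holds a methyl group. Now look at the partner. O1 is bonded to N4, and N4 is bonded to two carbonyl carbons of the phthalimide ring.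

So you have two open questions. How far has H2 moved from C2 at the transition state, and how close is it to O1? In the reactant you see C2-H2 measuring 1.09 Å at the path's reactant end. The saddle point has an H2-O1 separation of 1.22 Å and C2-H2 at 1.31 Å. The product shows the new bond, with H2-O1 measuring 0.98 Å at the product end of the path.

What about N4-O1, right next to the new bond? It is drawn single on both sides. The optimised structures have N4-O1 at 1.25 Å at the path's reactant end, then N4-O1 measuring 1.33 Å in the transition structure and N4-O1 measuring 1.36 Å at the product end.

How high is the barrier, and where does the step finish? For the energies, numbers mean gas-phase free energy (298 K and 1 atm, low modes after Grimme), counted from the two partners' complex. Energies and coordinates rest on OrbMol v2, which is a neural network potential. The potential approximates ωB97M-V/def2-TZVPD. Every electronic energy carries a correction from a small network trained on related steps at the potential's target DFT level. The calculation gives the step a barrier of 20.3 kcal/mol. For the products it finds a reaction energy that comes to 13.4 kcal/mol from one end of the path to the other, the products lying together as one complex. The barrier is counted from a single conformer and arrangement of the partners, and a lower one may exist. The correction enters the electronic energy only, and the thermal terms are the potential's own.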